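`CCc1ccc(/[C:3]([N:6]=[N+:7]=[N-:4])=[N:5]\C)cc1`

One bond has to be made, N5-N4, and as drawn none has to be broken. The starting material is `CCc1ccc(/[C:3]([N:6]=[N+:7]=[N-:4])=[N:5]\C)cc1`. Its carbon C3 carries three things: a benzene ring, an azide group attached through N6, and a double bond to N5. N5 in turn carries a methyl group. The azide group is a chain of three nitrogens, N6, N7 and N4, with N4 at its free end, a formal plus charge drawn on N7 and a formal minus charge on N4. The benzene ring has an ethyl group in the position opposite C3.

The whole event takes place within this one molecule. N5 bonds to N4, the free end of the azide group, and this new bond closes the chain N5, C3, N6, N7, N4 on itself. In the same step, with the product written in alternating single and double bonds, N5-C3 and N6-N7 drop to single bonds and C3-N6 rises to a double bond. N7-N4 stays in place as a link of the new ring. No atom leaves, none is added, and no hydrogen moves, so product and starting material are isomers.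

The product is `CCc1ccc(-[c:3]2[n:6][n:7][n:4][n:5]2C)cc1`. Its new ring has five atoms, four nitrogens and one carbon, and the formal charges of the azide group no longer appear in the drawing. The methyl group stays on N5, now a ring nitrogen next to C3. The benzene ring stays on C3, with its ethyl group still in the opposite position. N6, N7 and N4 carry no group in the product.

This reaction's class has a card, which rests on 32 reactions of our own computing; each is, as drawn, an azide-tetrazole ring closure, and has a path that joins its two ends; all of them start from an N-methylbenzimidoyl azide with a group in the para position. Energies are electronic energies at ωB97M-V/def2-TZVP//B3LYP-D3(BJ)/def2-SVP in the gas phase; a barrier counts from the minimum at the reactant end of the path. The card's barriers have a median of 13.8 kcal/mol; eight of ten lie between 13.7 kcal/mol and 13.9 kcal/mol. With each member left out in turn, the median of the others misses its barrier by 0.1 kcal/mol on the mean and comes within two kcal/mol for 100% of them. Left out in its turn, this reaction is given 13.8 kcal/mol. Calculated, the barrier is 13.8 kcal/mol. That lies at the lower edge of the span of the card's middle eight tenths. The estimate came out exactly right, to the tenth; the card's mean error is 0.1 kcal/mol. At the saddle point, for N5-N4 the card's middle eight tenths run from 2.19 Å to 2.20 Å, the card's estimate is 2.20 Å, the calculated length 2.20 Å. By how far its bonds have changed, this is an early transition state.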